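The frontier orbital energies belong to two molecules. Partner A is `O=[C:3]=[C:1](F)F`, which bears C1 and C3, and partner B is `COC([C:8]#[C:4]C(F)(F)F)OC`, which bears C4 and C8. For partner A the calculation places the HOMO of partner A at -6.6 eV at B3LYP-D3(BJ)/def2-SVP and the LUMO of partner A at -2.8 eV at B3LYP-D3(BJ)/def2-SVP. Partner B has the HOMO of partner B at -7.9 eV at B3LYP-D3(BJ)/def2-SVP and the LUMO of partner B at -0.4 eV at B3LYP-D3(BJ)/def2-SVP.

The two molecules are joined in the reaction `O=[C:3]=[C:1](F)F.COC(OC)[C:8]#[C:4]C(F)(F)F>>COC(OC)[C:8]1=[C:4](C(F)(F)F)[C:3](=O)[C:1]1(F)F`. The step drawn here, read from left to right, is a [2+2] cycloaddition of a ketene with an alkyne to a cyclobutenone. In partner A, C1 carries two fluorine atoms and C3 carries the oxygen. In partner B, C4 bears the trifluoromethyl group, and C8 bears a carbon with two methoxy groups. C1-C8 and C3-C4 are the new bonds. C1-C3 drops to a single bond, and the triple bond C4-C8 becomes a double bond in the product, which contains a four-membered ring. Three questions stand open. Which pairing of filled and empty orbitals lies closer? Do the two new bonds form in step? How high is the climb, and where does it end?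

On the orbital pairing, the gap from the HOMO of partner B to the LUMO of partner A at B3LYP-D3(BJ)/def2-SVP, 5.2 eV, is smaller than the gap from the HOMO of partner A to the LUMO of partner B at B3LYP-D3(BJ)/def2-SVP, 6.2 eV.

How long are the forming bonds at the saddle point, which has a single imaginary frequency of 325i cm-1? The optimised structure has C1-C8 at 2.84 Å and C3-C4 at 2.01 Å at the transition state. The same bonds end with C1-C8 at 1.53 Å at the product end of the path and C3-C4 at 1.50 Å. The charges are IAO charges and the bond orders are of Wiberg's kind, in the IAO basis, at B3LYP-D3(BJ)/def2-SVP.

Which of the two has come further? The saddle point carries C1-C8 with a bond order of 0.08 at the transition state and C3-C4 with a bond order of 0.30. C1-C8 has made 9% of its change in bond order, and C3-C4 has made 31% of its change in bond order. Along the path C3-C4 changes before C1-C8. The path runs in two stages through a single transition state, with no minimum between them. Where on the path does this saddle point lie? On average the two forming bonds stand at 20% of their change in bond order at the transition state, and this is an early transition state.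

Does charge shift on the carbons of the bond that has moved on? The carbonyl carbon of partner A shows a charge of 0.32 e on C3 at the reactant end of the path and a charge of 0.26 e on C3 at the transition state. Its counterpart in partner B shows a charge of -0.10 e on C4 at the reactant end of the path and a charge of -0.08 e on C4 at the transition state.

The energies can now be taken up. The setting, unless another is named: electronic energy, ωB97M-V/def2-TZVP//B3LYP-D3(BJ)/def2-SVP, the gas phase, with a barrier measured from the complex of the two partners. What does it cost to bend each partner into shape? The electronic distortion energy of partner B at B3LYP-D3(BJ)/def2-SVP in the gas phase, 1.3 kcal/mol, is smaller than that of partner A, 12.2 kcal/mol. Set against this cost is an electronic interaction energy of -12.5 kcal/mol between the two distorted partners at the transition state at B3LYP-D3(BJ)/def2-SVP in the gas phase.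

How high is the climb? The calculation arrives at a 14.1 kcal/mol barrier at ωB97M-V/def2-TZVP//B3LYP-D3(BJ)/def2-SVP in the gas phase, in electronic energy, above the complex of the two partners. Where does the step end? Its end point comes with a -70.2 kcal/mol reaction energy at ωB97M-V/def2-TZVP//B3LYP-D3(BJ)/def2-SVP in the gas phase, in electronic energy, between the minima at the two ends of the path.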